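`C[Si](C)(C)C[C@H:6]1[C:8](=O)[CH:7]=[C:1]1Cl`

Let us start with C8-C6, the one bond that has to break as we go across `C[Si](C)(C)C[C@H:6]1[C:8](=O)[CH:7]=[C:1]1Cl>>C[Si](C)(C)C/[CH:6]=[C:1](\Cl)[CH:7]=[C:8]=O`. On the left, C8 is the carbonyl carbon, and C6 is the ring carbon that carries the trimethylsilylmethyl group. The rest of the skeleton has to be rewritten as well. C1-C6 rises to a double bond, C7-C1 drops to a single bond, and C8-C7 rises to a double bond. C1 carries the chlorine and C7 a hydrogen, and both stay where they are in the drawn product. The reactant is a four-membered ring with one carbon-carbon double bond in it, and the product is an open chain.

As drawn, from left to right, this step is an electrocyclic ring opening of a cyclobutenone to a vinylketene.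

What do we want to ask of the transition state? How far has C8-C6 stretched when the system passes over the top? How far have the three neighbouring bonds moved by then? Does charge shift on C8 or C6 as these two atoms part?

Let us put the geometry on the board. For the breaking bond, the calculation has C8-C6 at 1.57 Å at the reactant end of the path, and then C8-C6 at 2.09 Å at the transition state. For the bonding itself, bond orders are Wiberg bond orders in the IAO basis and charges are IAO charges, at B3LYP-D3(BJ)/def2-SVP. C8-C6 has made 54% of its change in bond order at the transition state, and we write beside it a bond order of 0.44 for C8-C6. Around the ring we have a bond order of 1.32 for C8-C7, a bond order of 1.28 for C1-C6 and a bond order of 1.40 for C7-C1.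

Now the two parting atoms. The carbonyl carbon gives us C8 with a charge of 0.38 e at the reactant end of the path and C8 with a charge of 0.38 e at the transition state. At the other end of the breaking bond we find C6 with a charge of -0.14 e at the reactant end of the path and C6 with a charge of -0.20 e at the transition state.

Where between reactant and product does this structure lie? The saddle point is central. Do the bonds change in one go, or in separate stages? Along the path the bonds change in one stage.

That leaves the energies, and we fix the convention for them now: the level here is ωB97M-V/def2-TZVP//B3LYP-D3(BJ)/def2-SVP in the gas phase and the kind of energy electronic energy, save where another is named; a barrier is measured from the reactant at its lowest located minimum. How high is the climb? Reaching the saddle point takes a 25.3 kcal/mol barrier at ωB97M-V/def2-TZVP//B3LYP-D3(BJ)/def2-SVP in the gas phase, in electronic energy, above the reactant at its lowest located minimum. Where does the step end? It ends at a reaction energy of -2.6 kcal/mol at ωB97M-V/def2-TZVP//B3LYP-D3(BJ)/def2-SVP in the gas phase, in electronic energy, between the reactant and the product, each at its lowest located minimum.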